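In the reaction `N#CC[N:2]=[N+:9]=[N-:8].C/[CH:5]=[CH:7]/CO>>C[C@@H:5]1[N:2](CC#N)[N:9]=[N:8][C@H:7]1CO`, which atoms react, which bonds change between them, and what does each reacting atom carry?

The azide has a cyanomethyl group on N2: a methylene carbon joined to N2 on one side and to the cyano group on the other. N2 is one end of the chain of three nitrogens. N9 stands in the middle and bears the formal positive charge, while N8 at the other end bears the formal negative charge and has no substituent. In the alkene, C5 and C7 are joined by a double bond, drawn trans. C5 bears a methyl group and one hydrogen; C7 bears a hydroxymethyl group and one hydrogen. The hydroxyl group and the cyano group stand outside the bonds that change.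

The step drawn here, read from left to right, is a 1,3-dipolar cycloaddition of an azide to an alkene.

Two bonds form: N2-C5 and N8-C7. The substituted end of the azide is thus joined to the carbon with the methyl group, and the unsubstituted end to the carbon with the hydroxymethyl group. N2-N9 drops to a single bond, and C5-C7 drops to a single bond. N9-N8 is drawn as a double bond on both sides of the arrow. At the saddle point, the reacting atoms N2, N9, N8, C7 and C5 form a ring of five atoms.

The product is a neutral five-membered ring with no formal charges. N2 now bears three single bonds, to the cyanomethyl group, to N9 and to C5, and C5 and C7 are drawn as stereocentres.

B3LYP-D3(BJ)/def2-SVP, gas phase, for energies, geometries and harmonic frequencies alike; in this class two molecules meet at the saddle point, and both barriers count from the separated molecules.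

Zero-point energy is what a molecule's vibrations keep at absolute zero; a barrier takes in its change from starting point to saddle point.

A correction of +1.2 kcal/mol leads from 10.7 kcal/mol in electronic energy to 11.9 kcal/mol with zero-point energy.

Over 470 counted reactions of the class: a median of +1.1 kcal/mol, +0.9 kcal/mol to +1.4 kcal/mol for four in five.

For a further reaction of the class: its electronic barrier plus 1.1 kcal/mol, margin 0.3 kcal/mol: enough in at least four of five counted reactions.

Here: 10.7 kcal/mol plus 1.1 kcal/mol makes 11.8 kcal/mol, against 11.9 kcal/mol computed: 0.1 kcal/mol apart, inside the margin. This step's electronic barrier is better taken from ωB97M-V/def2-TZVP, which on the same geometries gives 18.0 kcal/mol.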